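`C[C:6](=[S:8])[O:5][c:4]1cccc(C2OCCO2)c1`

C6 carries a methyl group, a double bond to S8 and a single bond to O5. O5 leads on to C4, a carbon of a benzene ring. That benzene ring also bears a five-membered ring with two oxygen atoms, attached through the carbon between them.

The step as drawn is `C[C:6](=[S:8])[O:5][c:4]1cccc(C2OCCO2)c1>>C[C:6]([S:8][c:4]1cccc(C2OCCO2)c1)=[O:5]`. As drawn, from left to right, this step is a 1,3 shift of an aryl group from oxygen to sulfur in O-aryl thiono compounds. C4-S8 forms and C4-O5 breaks. O5-C6 rises to a double bond and C6-S8 drops to a single bond. The methyl group and the ring with two oxygen atoms stay as drawn.

The saddle point and the minima on both sides were optimised at B3LYP-D3(BJ)/def2-SVP, and every other level here is a single point on those geometries. How high is the barrier, what does each further level give for it, and how far does each value stand from the one at the geometry's own level? The level is B3LYP-D3(BJ)/def2-SVP in the gas phase, the energies are given in electronic energy and a barrier is counted from the reactant at its lowest located minimum, unless something else is named.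

The saddle point comes out with a barrier that comes to 42.7 kcal/mol in electronic energy above the reactant at its lowest located minimum at B3LYP-D3(BJ)/def2-SVP in the gas phase. Taking the energy again, the calculation arrives at a barrier that comes to 42.5 kcal/mol in electronic energy above the reactant at its lowest located minimum at B3LYP/def2-SVP//B3LYP-D3(BJ)/def2-SVP in the gas phase. With a change of basis set comes a barrier that comes to 41.9 kcal/mol in electronic energy above the reactant at its lowest located minimum at B3LYP-D3(BJ)/6-31G(d)//B3LYP-D3(BJ)/def2-SVP in the gas phase. Another basis set gives a barrier that comes to 40.2 kcal/mol in electronic energy above the reactant at its lowest located minimum at B3LYP-D3(BJ)/def2-TZVP//B3LYP-D3(BJ)/def2-SVP in the gas phase. Two levels remain. One of them yields a barrier that comes to 41.3 kcal/mol in electronic energy above the reactant at its lowest located minimum at PBE0-D3(BJ)/def2-TZVP//B3LYP-D3(BJ)/def2-SVP in the gas phase. The other yields a barrier that comes to 44.3 kcal/mol in electronic energy above the reactant at its lowest located minimum at ωB97X-D/6-311+G(d,p)//B3LYP-D3(BJ)/def2-SVP in the gas phase.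

What of the whole step, from the reactant to the product? The optimised minima have a -11.0 kcal/mol reaction energy in electronic energy between the reactant and the product, each at its lowest located minimum at B3LYP-D3(BJ)/def2-SVP in the gas phase. Next in the same order stands a -10.5 kcal/mol reaction energy in electronic energy between the reactant and the product, each at its lowest located minimum at B3LYP/def2-SVP//B3LYP-D3(BJ)/def2-SVP in the gas phase. Then comes a -10.5 kcal/mol reaction energy in electronic energy between the reactant and the product, each at its lowest located minimum at B3LYP-D3(BJ)/6-31G(d)//B3LYP-D3(BJ)/def2-SVP in the gas phase. After it stands a -13.4 kcal/mol reaction energy in electronic energy between the reactant and the product, each at its lowest located minimum at B3LYP-D3(BJ)/def2-TZVP//B3LYP-D3(BJ)/def2-SVP in the gas phase. The calculation continues with a -13.3 kcal/mol reaction energy in electronic energy between the reactant and the product, each at its lowest located minimum at PBE0-D3(BJ)/def2-TZVP//B3LYP-D3(BJ)/def2-SVP in the gas phase. The list closes with a -12.3 kcal/mol reaction energy in electronic energy between the reactant and the product, each at its lowest located minimum at ωB97X-D/6-311+G(d,p)//B3LYP-D3(BJ)/def2-SVP in the gas phase.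

How far does each barrier stand from the one at the geometry's own level? To begin, set against B3LYP-D3(BJ)/def2-SVP, B3LYP/def2-SVP//B3LYP-D3(BJ)/def2-SVP moves the barrier, counted from the reactant at its lowest located minimum, by 0.2 kcal/mol: the two values count as about the same; both barriers are in electronic energy in the gas phase. Turning to the basis sets, set against B3LYP-D3(BJ)/def2-SVP, B3LYP-D3(BJ)/6-31G(d)//B3LYP-D3(BJ)/def2-SVP moves the barrier, counted from the reactant at its lowest located minimum, by 0.8 kcal/mol: the two values count as about the same; both barriers are in electronic energy in the gas phase. Next, set against B3LYP-D3(BJ)/def2-SVP, B3LYP-D3(BJ)/def2-TZVP//B3LYP-D3(BJ)/def2-SVP lowers the barrier, counted from the reactant at its lowest located minimum, by 2.5 kcal/mol; both barriers are in electronic energy in the gas phase. For the fourth level, set against B3LYP-D3(BJ)/def2-SVP, PBE0-D3(BJ)/def2-TZVP//B3LYP-D3(BJ)/def2-SVP lowers the barrier, counted from the reactant at its lowest located minimum, by 1.4 kcal/mol; both barriers are in electronic energy in the gas phase. For the fifth, set against B3LYP-D3(BJ)/def2-SVP, ωB97X-D/6-311+G(d,p)//B3LYP-D3(BJ)/def2-SVP raises the barrier, counted from the reactant at its lowest located minimum, by 1.6 kcal/mol; both barriers are in electronic energy in the gas phase.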